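`Cl[C:4]#[N+:7][N-:3]c1ccccc1.COC(=O)OC[C:8]#[CH:1]`

Two bonds have to be made, C4-C8 and N3-C1, and as drawn no bond is broken. The reaction is `Cl[C:4]#[N+:7][N-:3]c1ccccc1.COC(=O)OC[C:8]#[CH:1]>>COC(=O)OC[c:8]1[c:4](Cl)[n:7][n:3](-c2ccccc2)[cH:1]1`. As drawn, from left to right, this step is a 1,3-dipolar cycloaddition of a nitrile imine to an alkyne.

One partner, `Cl[C:4]#[N+:7][N-:3]c1ccccc1`, carries chlorine on C4. C4 is drawn with a triple bond to N7, N7 bears a formal positive charge, and N3, joined to N7, bears a formal negative charge and the phenyl ring. The other partner, `[CH:1]#[C:8]COC(=O)OC`, has its triple bond between C8 and C1. C1 is the terminal carbon with its hydrogen, and C8 carries the methylene group that leads on to the methyl carbonate. The carbonate group holds none of the atoms that gain a new bond. The phenyl ring is the only ring in either partner, with six carbon atoms.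

C4 and N3 are the ends of a chain of three atoms, and C8 and C1 are the ends of a triple bond, so a ring closes. In the product `COC(=O)OC[c:8]1[cH:1][n:3](-c2ccccc2)[n:7][c:4]1Cl` that ring runs from C4 through N7, N3, C1 and C8 back to C4. Chlorine stays on C4, the phenyl ring on N3, the methylene group on C8 and the hydrogen on C1.

The drawings leave open where the transition state lies, how it is to be judged and what the climb to it costs. The level here is B3LYP-D3(BJ)/def2-SVP in the gas phase and the kind of energy electronic energy, save where another is named; a barrier is measured from the complex of the two partners. By bond order is meant the Wiberg bond order in the IAO basis. The path runs in one stage.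

Where, on the stretch in which C4-C8 and N3-C1 change, does the transition state lie? The transition state is reached at 21% of the stretch of the path in which the bonds change.

Judged by the two bonds that form, does the transition state stand early or late? Early or late is judged here by the bond orders: on average the two forming bonds have come 13% of their way at the transition state (early under 40%, late over 60%), which makes it early; the place on the way, in per cent of the stretch, is a second measure.

How high is the climb from the complex of the two partners to that transition state? The calculation finds a barrier of 9.5 kcal/mol above the complex of the two partners, in electronic energy at B3LYP-D3(BJ)/def2-SVP in the gas phase. Beside it stands a barrier of 10.4 kcal/mol above the complex of the two partners, in electronic energy at ωB97M-V/def2-TZVP//B3LYP-D3(BJ)/def2-SVP in the gas phase.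

The atoms to look at along the path are C4 and C8, and N3 and C1. At 26% of the stretch of the path in which the bonds change the electronic energy at B3LYP-D3(BJ)/def2-SVP in the gas phase is 9.3 kcal/mol above the complex of the two partners, with C4-C8 at 2.33 Å (bond order 0.22), N3-C1 at 2.42 Å (0.19).

The same four atoms come back at a second point, where at 74% of that stretch the energy is -40.7 kcal/mol, with C4-C8 at 1.63 Å (bond order 0.99), N3-C1 at 1.80 Å (0.87).

From the point at 74% of that stretch the energy has 65.5 kcal/mol yet to fall to the minimum at the product end of the path. The step as a whole has a -106.2 kcal/mol reaction energy between the minima at the two ends of the path, in electronic energy at B3LYP-D3(BJ)/def2-SVP in the gas phase.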